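`CC(C)O/C=[C:3]1/[CH2:1][C:2](=O)[O:4]1`

Keep your eye on two bonds, C1-C2 and O4-C3, as you read this reaction: `CC(C)O/C=[C:3]1/[CH2:1][C:2](=O)[O:4]1>>CC(C)OC=[C:3]=[CH2:1].O=[C:2]=[O:4]`. As drawn, from left to right, this step is a loss of carbon dioxide from a 4-alkylidene beta-lactone to an allene. What stands on the left? One molecule, with a four-membered ring and an isopropoxy group. Which atoms make up that ring? C1 is joined to the carbonyl carbon C2, C2 to the ring oxygen O4, O4 to C3, and C3 back to C1. Outside the ring, C3 carries a double bond to a carbon with one hydrogen, and that carbon bears the isopropoxy oxygen. What stands on the right? Two molecules. One is the allene, with C3 as its central carbon, double-bonded to C1 at the methylene end and to the carbon that bears the isopropoxy group. The other is carbon dioxide, with C2 at its centre, O4 as one oxygen and the carbonyl oxygen of C2 as the other. Which bonds are gone? C1-C2 breaks, and O4-C3 breaks. Which are new? The drawing joins no new pair of atoms: C1-C3 rises to a double bond, and C2-O4 rises to a double bond. And what sits at the reacting atoms? C1 carries two hydrogens, while C2 and C3 carry none.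

Electronic energies in the gas phase are used throughout; the geometries come from B3LYP-D3(BJ)/def2-SVP and stay the same at both levels; each reaction energy is taken between the separate, relaxed molecules of the two sides. This step's reaction energy is 0.1 kcal/mol at B3LYP-D3(BJ)/def2-SVP and -6.2 kcal/mol at B3LYP-D3(BJ)/def2-TZVP: the reaction energy shifts by -6.3 kcal/mol; the reaction energy's sign turns between the two levels. In this class, with 60 steps counted, shifts run from -7.3 kcal/mol to -5.8 kcal/mol in eight cases of ten, with a median of -6.2 kcal/mol; this step, one of those counted, lies inside that span. With a further step of this class in hand, take 6.2 kcal/mol off the value at B3LYP-D3(BJ)/def2-SVP, and the result estimates its reaction energy at B3LYP-D3(BJ)/def2-TZVP, usually to within 1.1 kcal/mol (how far the span above reaches from its median); such a margin covers the move from one level to the other and says nothing of the error left at the second. This step by the rule: 0.1 kcal/mol less 6.2 kcal/mol comes to -6.1 kcal/mol, where B3LYP-D3(BJ)/def2-TZVP gives -6.2 kcal/mol, 0.1 kcal/mol away, inside the margin.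

How often such an estimate holds was counted on some computed cases of the class; for further cases it may hold less often.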